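`C[N:5]=[CH2:1].C[C:6](=O)[NH2:9]`

The bonds to be made and broken, C1-C6, N5-N9 and C6-N9, all stand in one drawn reaction: `C[N:5]=[CH2:1].C[C:6](=O)[NH2:9]>>C[N:5]([CH2:1][C:6](C)=O)[NH2:9]`. In this step a carbon-carbon bond forms, a nitrogen-nitrogen bond forms, a carbon-nitrogen bond breaks and a carbon-nitrogen double bond becomes a single bond; the steps of its class, steps that start from two molecules, taken from a public data set and computed anew, all share this pattern of bonds between the same elements. In the steps of one class the same bonds change and the same ones share an atom; the members have at most 10 non-hydrogen atoms.

One molecule is an imine. Its C1 is a methylene end carrying two hydrogens, and a double bond joins C1 to N5. Beyond that double bond, N5 bears a methyl group. The other molecule is acetamide. Its C6 is the carbonyl carbon, with a methyl group, a double bond to oxygen and a single bond to N9. N9 is the amide nitrogen and carries two hydrogens. Neither molecule has a ring, and neither carries a charge as drawn. Both ends of the imine double bond gain a partner: C1 gains C6 and N5 gains N9. At the saddle point C1, N5, N9 and C6 form a ring of four atoms. The C6-N9 bond breaks, and the C1-N5 double bond drops to a single bond. New in the product is an open chain holding the C1-C6 and N5-N9 bonds. C1 is now a methylene carbon between N5 and C6, and C6 is a ketone carbon bearing C1 in place of N9. N5 has three single bonds, to the methyl group, C1 and N9, and N9 is the end of a hydrazine unit.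

Barriers from the separated molecules, in electronic energy, in the gas phase, on geometries optimised at B3LYP-D3(BJ)/def2-SVP. At B3LYP/def2-SVP this step's barrier is 79.7 kcal/mol, at B3LYP-D3(BJ)/def2-SVP 74.3 kcal/mol: a move by -5.4 kcal/mol. Of its class 44 steps are computed alike: for them that move has a median of -6.6 kcal/mol, and eight of ten lie between -7.7 kcal/mol and -5.5 kcal/mol: this step lies over the upper end of that span. The barrier at B3LYP-D3(BJ)/def2-SVP of a next step computed alike is estimated by its barrier at B3LYP/def2-SVP with the class's median added, give or take 1.1 kcal/mol: it held in eight of ten or more of these steps. Left as it stands, this step's 79.7 kcal/mol at B3LYP/def2-SVP lies 5.4 kcal/mol from its barrier at B3LYP-D3(BJ)/def2-SVP; the class's median added gives a sum of 73.1 kcal/mol, 1.2 kcal/mol away: outside the allowance. This step is one of the 44 steps counted.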